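`CC[N+:9](=[CH2:5])[O-:6].c1ccc([N:3]=[C:2]=[S:8])cc1`

The bonds to be made are C5-S8 and O6-C2, in `CC[N+:9](=[CH2:5])[O-:6].c1ccc([N:3]=[C:2]=[S:8])cc1>>CC[N:9]1[CH2:5][S:8]/[C:2](=[N:3]/c2ccccc2)[O:6]1`. Nothing is broken outright: C5-N9 drops to a single bond, and S8-C2 drops to a single bond. On the left, N9 carries the ethyl group and a formal positive charge, O6 carries a formal negative charge, and C5 is a methylene end. In the other partner, C2 stands between N3 and S8 with a double bond to each, and N3 bears the phenyl group. On the right, N9, C5, S8, C2 and O6 make up a five-membered ring, and the double bond from C2 to N3 stands outside that ring.

As drawn, from left to right, this step is a 1,3-dipolar cycloaddition of a nitrone to an isothiocyanate. This way round at the carbon-sulfur double bond is one of several ways in which these two partners could add: at either double bond of the isothiocyanate group, and either way round at each; calculation alone does not settle which way such partners take in an experiment.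

The saddle point and the minima on both sides were optimised at B3LYP-D3(BJ)/def2-SVP, and every other level in this discussion is a single point on those geometries. At the saddle point, five of the six labelled atoms form a ring, and the C2-N3 bond, which changes only in its computed order, lies outside it. Several questions stay open. How high is the barrier at the level of the geometry? What does a change of basis set do to that number, and what does a change to ωB97X-D/def2-SVP do? And where does the product lie against the two reactants at each level?

For what comes next, the setting, unless another is named: electronic energy, B3LYP-D3(BJ)/def2-SVP, the gas phase, with a barrier measured from the separated molecules.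

Take the basis set before the functional. From B3LYP-D3(BJ)/def2-SVP to B3LYP-D3(BJ)/def2-TZVP//B3LYP-D3(BJ)/def2-SVP the barrier, counted from the separated molecules, rises by 4.9 kcal/mol; both barriers are in electronic energy in the gas phase. With the basis set held and the functional exchanged, from B3LYP-D3(BJ)/def2-SVP to ωB97X-D/def2-SVP//B3LYP-D3(BJ)/def2-SVP the barrier, counted from the separated molecules, rises by 2.2 kcal/mol; both barriers are in electronic energy in the gas phase.

Those are differences; the barriers themselves come in the same order of levels. One set of structures, the saddle point and the minima on both sides as optimised at B3LYP-D3(BJ)/def2-SVP, gives a barrier in electronic energy above the separated molecules in the gas phase of 7.8 kcal/mol at B3LYP-D3(BJ)/def2-SVP, 12.7 kcal/mol at B3LYP-D3(BJ)/def2-TZVP and 10.0 kcal/mol at ωB97X-D/def2-SVP.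

At the other end of the path stands the product. For this end, the calculation arrives at a reaction energy of -14.8 kcal/mol in electronic energy between the separate, relaxed molecules of the two sides at B3LYP-D3(BJ)/def2-SVP in the gas phase. Next in the order of levels stands a reaction energy of -10.4 kcal/mol in electronic energy between the separate, relaxed molecules of the two sides at B3LYP-D3(BJ)/def2-TZVP//B3LYP-D3(BJ)/def2-SVP in the gas phase. Closing the series stands a reaction energy of -19.0 kcal/mol in electronic energy between the separate, relaxed molecules of the two sides at ωB97X-D/def2-SVP//B3LYP-D3(BJ)/def2-SVP in the gas phase. Outside that comparison, for steps of this kind the more reliable ωB97M-V/def2-TZVP puts the reaction energy about 10 kcal/mol lower than B3LYP-D3(BJ)/def2-TZVP does, which would make it about -20 kcal/mol for this step.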